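What the forecaster saw first was this drawing: `C[C@@]12[C@@H]([C@:8]([C@H:6](C)O1)([O:1][C:7](=[O:9])C)C)[C@H](/C=C/C=C/C=C/C=C/[C@]1(C)[C@]3(C)C([C@H]([C@H]1OC3=O)C)=O)C(C)=C2>>[O:1]=[C:7](C)[OH:9].[C:6]1(C)=[C:8](C)[C@@H]2[C@@](C)(C=C(C)[C@H]2/C=C/C=C/C=C/C=C/[C@@]2(C)[C@H]3[C@@H](C(=O)[C@@]2(C(=O)O3)C)C)O1`. The forecaster thought at once that O9 would take H6 from C6 in one concerted move while O1-C8 would break.

The reaction is a loss of acetic acid from an acetate.

I read the drawing for myself before going on. The acetate sits on C8 through O1. C8 and C6 are neighbours in a five-membered ring that holds one oxygen. C6 is bonded to that ring oxygen and carries H6 and a methyl group. C8 carries a methyl group as well. I list the drawn changes. O9-H6 forms. O1-C8 breaks. C6-H6 breaks. C7-O9 becomes a single bond. C7-O1 becomes double. C8-C6 becomes double. The polyene chain and the far ring system carry no labels. I commit to that reading.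

Back to the forecaster's reasoning. The forecaster judged that H6 and the acetate oxygen would lie on the same face of the ring. It reasoned that O9 should then reach H6 with no costly distortion. The forecaster expected the stretch of O1-C8 to run ahead of the hydrogen transfer. It pictured an ion-pair-like transition state with positive charge on C8. The forecaster reasoned that a tertiary C8 should stabilise that charge. That should give a long breaking bond and ease the barrier. The forecaster thought the ring oxygen would act on both sides. Its inductive pull should slightly disfavour cation character at C8, while it should help H6 leave and conjugate with the new double bond. The forecaster expected these smaller effects to partly cancel. It judged that the remote polyene and lactone would play no role. The forecaster expected C6-H6 to be only moderately stretched, since the proton transfer should be less advanced.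

That is the forecast. Now I turn to the calculation.

OrbMol v2 (a neural network potential) provided the coordinates and energies. The potential mimics ωB97M-V/def2-TZVPD. Electronic energies were corrected by a small network trained on like steps at the potential's target DFT level. Gas-phase electronic energy is meant, counted from the minimum at the start of the path.

I take the overall balance. I get a reaction energy of -0.5 kcal/mol between the path's two minima, the products lying together as one complex. Now the climb. The step costs an activation barrier of 47.1 kcal/mol. The blind forecast of 41.0 kcal/mol for the barrier proved 6.1 kcal/mol too low. One starting conformer underlies the barrier.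

Next I look at the bonds. Bond orders are of Wiberg's kind, by GFN2-xTB. I begin with the acetate unit. I note C7-O9 with a bond order of 1.43 at the saddle and C7-O1 with a bond order of 1.49. The ring supplies C8-C6 with a bond order of 1.27.

Then the hydrogen's new partner. I read O9-H6 at 1.49 Å in the transition structure, then O9-H6 at 0.98 Å in the path's last minimum. Its bond order gives O9-H6 with a bond order of 0.24 at the transition state.

Now the breaking carbon-oxygen bond. I note O1-C8 with a bond order of 0.18. Its lengths are O1-C8 at 1.47 Å at the reactant end of the path and O1-C8 at 2.21 Å at the transition state. The guess of 2.30 Å for O1-C8 proved 0.09 Å too long.

One bond remains, the one that gives up the hydrogen. I note C6-H6 with a bond order of 0.55. Its lengths are C6-H6 at 1.09 Å at the path's reactant end and C6-H6 at 1.23 Å at the transition state. The forecast of 1.27 Å for C6-H6 came out 0.04 Å too long. Zero-point energy is left out of the electronic energies, while a hydrogen moves in this step.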